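Take this reaction and read the groups off the drawing with me: `C[NH:2][C:3](=O)[N:1]=[C:5](N)N>>C[NH:2][C:5](N)(N)[N:1]=[C:3]=O`. A class here gathers steps in which the same bonds change; in this step a carbon-nitrogen bond forms, a carbon-nitrogen bond breaks, a carbon-nitrogen single bond becomes a double bond and a carbon-nitrogen double bond becomes a single bond; its fellow members are steps that start from one molecule, from a public data set, recomputed here. Of a structure only the changing bonds, and which of them have an atom in common, decide on membership; 10 non-hydrogen atoms is the largest member's size.

What do you see in the reactant? It is a single molecule, and the reacting atoms form the chain N2, C3, N1, C5. N2 carries a methyl group and one hydrogen. C3 is a carbonyl carbon that stands between N2 and N1, a urea carbon as drawn. N1 bears no hydrogen and is doubly bonded to C5. And what sits on C5? Two amino groups, and with N1 they complete a guanidine unit.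

Which bonds must change? N2-C5 forms and N2-C3 breaks, handing the methylamino group from the carbonyl carbon to the guanidine carbon. N1-C5 drops to a single bond, and C3-N1 rises to a double bond. At the saddle point the reacting atoms form a ring of four atoms. What is new in the product? C5 now bears four nitrogen atoms, each by a single bond: N1, N2 and the two amino nitrogens. C3 bears only N1 and its oxygen, each by a double bond, and that is an isocyanate group.

Gas phase, electronic energies, barriers from the minimum at the reactant end of the path; the geometries come from B3LYP-D3(BJ)/def2-SVP. From B3LYP-D3(BJ)/def2-SVP to ωB97M-V/def2-TZVP this step's barrier goes from 39.2 kcal/mol to 37.5 kcal/mol: by -1.7 kcal/mol. That move has a median of -1.3 kcal/mol in its class (116 steps computed alike) and runs from -3.4 kcal/mol to +0.4 kcal/mol in eight of ten: this step lies inside that span. Here the allowance outweighs the class's median move, -1.3 kcal/mol; for a next step computed alike expect the barrier at ωB97M-V/def2-TZVP within 2.1 kcal/mol of its barrier at B3LYP-D3(BJ)/def2-SVP plus the class's median: eight of ten or more of the counted steps lay inside. With nothing added this step's barriers at B3LYP-D3(BJ)/def2-SVP and at ωB97M-V/def2-TZVP lie 1.7 kcal/mol apart; adding the median gives 37.9 kcal/mol and leaves 0.4 kcal/mol: within the allowance. This step is itself among the 116 steps counted.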